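Question: in the reaction `C[N-:3][N+:7]#[C:1]C(F)(F)F.COC[C:5]#[CH:9]>>COC[c:5]1[c:1](C(F)(F)F)[n:7][n:3](C)[cH:9]1`, which bonds change in this step, and how high is its barrier?

The ring of atoms in which the bonds change is the ring of the five reacting atoms at the saddle point: C1, N7, N3, C9 and C5. Its atoms can be read off the two partners. One partner, `C[N-:3][N+:7]#[C:1]C(F)(F)F`, supplies a chain of three atoms. N3 at one end carries the methyl group and a formal negative charge, N7 in the middle carries a formal positive charge, and C1 at the other end carries the trifluoromethyl group. N7 and C1 are joined by a triple bond as drawn. The other partner, `[CH:9]#[C:5]COC`, supplies two atoms, the ends of its carbon-carbon triple bond. C5 carries the methoxymethyl group, and C9 is the terminal carbon with its hydrogen.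

The labels in the product show how the ends meet: C1 is bonded to C5, and N3 is bonded to C9. Two bonds form in this step, C1-C5 and N3-C9, and each joins one partner to the other. The three atoms of the one partner and the two of the other now close a ring. The product `COC[c:5]1[cH:9][n:3](C)[n:7][c:1]1C(F)(F)F` is a neutral pyrazole, a five-membered ring with its two nitrogens side by side. The formal charges on N3 and N7 are gone as drawn. C1-N7 and C5-C9, both triple as drawn in the partners, are ring bonds of the pyrazole. The trifluoromethyl group on C1 and the methoxymethyl group on C5 stand on neighbouring ring carbons, C9 keeps its hydrogen, and the methyl group stays on N3. What remains to be asked is the height of the saddle point on the way to this ring.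

No structure was relaxed in a solvent: each number there rests on single points at the gas-phase geometries and is set against the gas phase; energies are electronic, at B3LYP-D3(BJ)/def2-SVP, the barrier counted from the complex of the two partners; 0.5 kcal/mol or less counts as about the same. For the step that joins C1 to C5 and N3 to C9, the calculation finds a barrier of 8.4 kcal/mol in the gas phase. With the conductor-like model, acetonitrile raises the barrier by 0.6 kcal/mol; toluene raises it by 0.3 kcal/mol: the second counts as about the same as in the gas phase. With SMD, acetonitrile raises the barrier by 0.6 kcal/mol; toluene raises it by 0.6 kcal/mol. Which of the two continuum models is used, the conductor-like one or SMD, moves the barrier by no more than 0.5 kcal/mol for either solvent. By charge is meant the IAO charge. The labelled atoms are the five ring atoms as drawn, C1, N7 and N3 of the one partner and C5 and C9 of the other; at them C1-C5 and N3-C9 form, while C1-N7, N7-N3 and C5-C9 are reduced in bond order. Signs aside, the labelled atoms bear 0.17 e less charge at the transition state than at the reactant end of the path. Take 100 steps computed alike whose labelled atoms bear over 0.10 e less charge, signs aside, at the transition state: acetonitrile in the conductor-like model lowers the barrier in 31 of them, leaves it about the same in 35 and raises it in 34; this step is among the 34 with the higher barrier; in SMD acetonitrile raises this step's barrier.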